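The dimethoxymethyl member is drawn as `[N-:5]=[N+:2]=[O:9].COC(OC)[CH:8]=[C:3](C)C>>COC(OC)[C@H:8]1[O:9][N:2]=[N:5][C:3]1(C)C`, and the tert-butyl member as `[N-:5]=[N+:2]=[O:9].CC(C)(C)[CH:8]=[C:3](C)C>>CC(C)(C)[C@H:8]1[O:9][N:2]=[N:5][C:3]1(C)C`. The two reactions shown share their class: either one, taken from left to right as drawn, is a 1,3-dipolar cycloaddition of nitrous oxide to an alkene.

The single change between the two structures is one group: a dimethoxymethyl group in the dimethoxymethyl member, a tert-butyl group in the tert-butyl member. The dimethoxymethyl group is a carbon that bears one hydrogen and two methoxy groups; the tert-butyl group is a carbon that bears three methyl groups. On the left-hand side of each reaction stand two molecules: nitrous oxide, the open chain N5, N2, O9 with N2 at its centre, and an alkene with the double bond C8-C3, in which C3 carries two methyl groups. On the right-hand side stands one molecule, a five-membered ring of O9, N2, N5, C3 and C8. Two bonds form in each reaction: O9-C8 and N5-C3 are the new bonds that close this ring. The C8-C3 double bond drops to a single bond, and the O9-N2 double bond drops to a single bond. The formal charges on N5 and N2 are gone on the right-hand side. The changed group stands directly on C8, an atom whose bonds change: on the left-hand side C8 is a carbon of the double bond, on the right-hand side the ring carbon bonded to O9 and C3.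

Right-hand side less left-hand side, taken between the separate, relaxed molecules of the two sides: that is either member's reaction energy; only the kind of energy changes; level and medium stay B3LYP-D3(BJ)/def2-SVP and the gas phase; neither kind of energy has structures of its own: structures and harmonic frequencies are those of B3LYP-D3(BJ)/def2-SVP; a difference of 1.0 kcal/mol or less is too close to call; above that, the lower reaction energy is the more negative or less positive one; each free energy is that of ideal gases at 1 atm and 298.15 K; both reactions join two molecules into one; the entropy lost with the free motion of two molecules enters only the free energy, with a plus sign. Taken in electronic energy, the reaction energy is -10.9 kcal/mol in the dimethoxymethyl member's case and -9.9 kcal/mol in the tert-butyl member's; the two differ by 1.0 kcal/mol: too close to call. For the reaction energy in free energy the calculation returns 4.8 kcal/mol for the dimethoxymethyl member and 6.0 kcal/mol for the tert-butyl member; the two differ by 1.2 kcal/mol, with the dimethoxymethyl member the lower. Subtracting the dimethoxymethyl member's reaction energy from the tert-butyl member's gives the energy of a formal exchange: the tert-butyl member's reaction forwards, the dimethoxymethyl member's backwards. Between electronic energy and free energy the shifts in reaction energy are +15.7 kcal/mol for the dimethoxymethyl member, +15.9 kcal/mol for the tert-butyl member: the difference goes from +1.0 kcal/mol to +1.2 kcal/mol, a change of 0.2 kcal/mol. In this class, where 104 pairs of 119 reactions are counted, signs aside, the median is 14.4 kcal/mol for a reaction energy's shift and 0.5 kcal/mol for a difference's change, and 1.0 kcal/mol bounds the change in eight pairs out of ten; for the 76 pairs that can be ranked in electronic energy, the ranking in free energy is the same in 69, reversed in none and too close to call in 7; the pairs counted for the class include this pair. For one more pair from the class, carry the difference in electronic energy over unchanged; eight times out of ten the difference in free energy lies within 1.0 kcal/mol of that; in 69 of the 76 ranked pairs the lower member stays the same; a difference changes by 0.5 kcal/mol in the median, a reaction energy on its own shifts by 14.4 kcal/mol: at least twice as much; the 1.0 kcal/mol reflects how the differences scatter, not how accurate the harmonic treatment is. In this pair the difference changes by 0.2 kcal/mol, within the rule's 1.0 kcal/mol; the call is too close in electronic energy; in free energy the lower reaction energy belongs to the dimethoxymethyl member.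

How often such an estimate holds was counted on some computed cases of the class; for further cases it may hold less often.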